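In `COC(=O)c1cccc(-[c:2]2[n:5][s:1][c:8](=O)[o:9]2)c1>>COC(=O)c1cccc([C:2]#[N+:5][S-:1])c1.O=[C:8]=[O:9]`, C2 carries a benzene ring with a methyl ester group in the meta position, and its other two neighbours are N5 and O9. C8 stands between S1 and O9 and carries a carbonyl oxygen. The reactant contains a five-membered ring made of one sulfur, one nitrogen, one oxygen and two carbon atoms. As drawn, from left to right, this step is a loss of carbon dioxide from a 1,3,4-oxathiazol-2-one to a nitrile sulfide. Two bonds must break, C2-O9 and S1-C8. The drawn nitrile sulfide has a triple bond between C2 and N5, a positive formal charge on N5 and a negative one on S1, while C8 departs with O9 and the carbonyl oxygen as carbon dioxide.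

The saddle point between these structures and the minima on both sides were optimised at B3LYP-D3(BJ)/def2-SVP in the gas phase, and every other level here is a single point on those geometries. How high is the saddle point above the reactant, where do the separated products lie, and how far do these numbers differ from level to level? Barriers are counted from the reactant at its lowest located minimum; unless something else is named they are given in electronic energy, in the gas phase, at B3LYP-D3(BJ)/def2-SVP. For the level of the geometries, the calculation gives a 34.3 kcal/mol barrier in electronic energy above the reactant at its lowest located minimum at B3LYP-D3(BJ)/def2-SVP in the gas phase. The whole step carries a 14.9 kcal/mol reaction energy in electronic energy between the separate, relaxed molecules of the two sides at B3LYP-D3(BJ)/def2-SVP in the gas phase.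

The first single point keeps the functional of the optimisation and changes the basis set. This yields a 33.7 kcal/mol barrier in electronic energy above the reactant at its lowest located minimum at B3LYP-D3(BJ)/def2-TZVP//B3LYP-D3(BJ)/def2-SVP in the gas phase. For the whole step there is an 11.9 kcal/mol reaction energy in electronic energy between the separate, relaxed molecules of the two sides at B3LYP-D3(BJ)/def2-TZVP//B3LYP-D3(BJ)/def2-SVP in the gas phase. Set against B3LYP-D3(BJ)/def2-SVP, B3LYP-D3(BJ)/def2-TZVP//B3LYP-D3(BJ)/def2-SVP moves the barrier, counted from the reactant at its lowest located minimum, by 0.6 kcal/mol, which counts as about the same, both in electronic energy in the gas phase.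

The next two levels share one functional and differ in basis set. With the first of them the saddle point stands at a 41.8 kcal/mol barrier in electronic energy above the reactant at its lowest located minimum at M06-2X/6-31G(d)//B3LYP-D3(BJ)/def2-SVP in the gas phase. The step then carries a 20.2 kcal/mol reaction energy in electronic energy between the separate, relaxed molecules of the two sides at M06-2X/6-31G(d)//B3LYP-D3(BJ)/def2-SVP in the gas phase. Set against B3LYP-D3(BJ)/def2-SVP, M06-2X/6-31G(d)//B3LYP-D3(BJ)/def2-SVP raises the barrier, counted from the reactant at its lowest located minimum, by 7.5 kcal/mol, both in electronic energy in the gas phase. The second of the pair yields a 40.9 kcal/mol barrier in electronic energy above the reactant at its lowest located minimum at M06-2X/def2-TZVP//B3LYP-D3(BJ)/def2-SVP in the gas phase. Its value for the whole step is a 17.6 kcal/mol reaction energy in electronic energy between the separate, relaxed molecules of the two sides at M06-2X/def2-TZVP//B3LYP-D3(BJ)/def2-SVP in the gas phase. Set against B3LYP-D3(BJ)/def2-SVP, M06-2X/def2-TZVP//B3LYP-D3(BJ)/def2-SVP raises the barrier, counted from the reactant at its lowest located minimum, by 6.6 kcal/mol, both in electronic energy in the gas phase.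

One level with a third functional remains. There the saddle point stands at a 42.0 kcal/mol barrier in electronic energy above the reactant at its lowest located minimum at ωB97M-V/def2-TZVP//B3LYP-D3(BJ)/def2-SVP in the gas phase. The whole step comes to a 22.3 kcal/mol reaction energy in electronic energy between the separate, relaxed molecules of the two sides at ωB97M-V/def2-TZVP//B3LYP-D3(BJ)/def2-SVP in the gas phase. Set against B3LYP-D3(BJ)/def2-SVP, ωB97M-V/def2-TZVP//B3LYP-D3(BJ)/def2-SVP raises the barrier, counted from the reactant at its lowest located minimum, by 7.7 kcal/mol, both in electronic energy in the gas phase.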